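On seeing `O=[C:3]1[CH2:8][C@:9](c2ccccn2)(C(F)(F)F)[O:7]1>>O=[C:3]=[O:7].FC(F)(F)[C:9](c1ccccn1)=[CH2:8]`, the forecaster thought of a four-membered lactone ring unzipping. The step drawn here, read from left to right, is a loss of carbon dioxide from a beta-lactone ([2+2] cycloreversion to an alkene).

The ring as drawn has four atoms: C3, O7, C9 and C8. C3 is a carbonyl carbon, bonded to O7 and to the methylene carbon C8. C9 bears a pyridyl ring, joined through the carbon next to its nitrogen, and a trifluoromethyl group, besides its bonds to O7 and C8. Two bonds must break, C8-C3 and C9-O7. C8-C9 rises to a double bond, and O7-C3 rises to a double bond, so C3 leaves with both of its oxygens as carbon dioxide, and C8 and C9 remain in the alkene `C=C(c1ccccn1)C(F)(F)F`.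

The forecaster reasoned from the two groups on C9. As the carbon-oxygen bond stretched, C9 should take on partial positive character and the departing oxygen should take on negative character. The forecaster argued that the pyridyl ring could delocalize this positive charge, which would let the carbon-oxygen bond run ahead of the carbon-carbon bond and pull the barrier down. The forecaster reasoned that the trifluoromethyl group would destabilize cationic character at C9 and raise the barrier somewhat. The forecaster inferred that this group would also push the step back toward a more balanced transition state. The forecaster judged that a modestly stabilizing aryl group and a destabilizing trifluoromethyl group would leave the barrier close to that of a plainly substituted lactone. The carbon-oxygen bond was expected to be the more stretched of the two at the transition state, with the carbon-carbon bond somewhat less extended. Both bonds should stand near the midpoint of their cleavage, which would make the transition state central.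

The first thing to establish is the shape of the path between the lactone and its fragments. The path has a single stage, and the saddle point has a single imaginary frequency of 839i cm-1. Along the reaction coordinate, C8-C3 makes up 76% of the stretching of the two breaking bonds in the imaginary mode, while C9-O7 makes up 24% of the stretching of the two breaking bonds in the imaginary mode.

The energies of the step come next. Energies are given in electronic energy with zero-point energy at ωB97M-V/def2-TZVP//B3LYP-D3(BJ)/def2-SVP in the gas phase, unless something else is named, and a barrier is counted from the minimum at the reactant end of the path. For the passage from `O=C1C[C@](c2ccccn2)(C(F)(F)F)O1` to carbon dioxide and `C=C(c1ccccn1)C(F)(F)F`, the calculation reports a reaction energy in electronic energy with zero-point energy between the minima at the two ends of the path at ωB97M-V/def2-TZVP//B3LYP-D3(BJ)/def2-SVP in the gas phase that comes to -14.8 kcal/mol. The climb out of the lactone comes to a 44.9 kcal/mol barrier in electronic energy with zero-point energy above the minimum at the reactant end of the path at ωB97M-V/def2-TZVP//B3LYP-D3(BJ)/def2-SVP in the gas phase. The blind forecast of 39.0 kcal/mol for the barrier in electronic energy with zero-point energy above the minimum at the reactant end of the path at ωB97M-V/def2-TZVP//B3LYP-D3(BJ)/def2-SVP in the gas phase lies 5.9 kcal/mol under the calculated value.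

What do the two ring bonds look like at the top of that climb? The optimised lactone has C8-C3 at 1.52 Å at the reactant end of the path, and the saddle point has C8-C3 at 1.75 Å at the transition state. The forecast of 1.95 Å for C8-C3 is 0.20 Å longer than the calculated value. For the other breaking bond, the path runs from C9-O7 at 1.46 Å at the reactant end of the path to C9-O7 at 2.18 Å at the transition state. The forecast of 2.08 Å for C9-O7 is 0.10 Å shorter than the calculated value and counts as a hit.

Distances alone leave open how far each bond has changed in character, and the electron distribution at the saddle point speaks to that. By bond order is meant the Wiberg bond order in the IAO basis, by charge the IAO charge, at B3LYP-D3(BJ)/def2-SVP. The two breaking bonds carry a C8-C3 bond order of 0.58 at the transition state and a C9-O7 bond order of 0.17. The other two ring bonds carry a C8-C9 bond order of 1.24 and an O7-C3 bond order of 1.48. C8-C3 has covered 39% of the way to its product bond order, and C9-O7 has covered 81% of the way to its product bond order. The forecaster placed both bonds near the midpoint of their cleavage, but C9-O7 is further along than that. On average the two breaking bonds stand at 60% of their change in bond order. The blind forecast that the transition state would be central holds: this is a central transition state.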